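What could the forecaster see? Only the drawn structures, the bonds that change, and the question. It saw no energy and no distance from any calculation. I want to hold to that same view for a moment.

I read the reactant, `O=[N:8][N:5](O)[C:4](=O)[CH3:7]`. C4 is a carbonyl carbon. It carries the methyl carbon C7 and the nitrogen N5. N5 carries a hydroxyl group and the nitroso nitrogen N8. The products are `O=[N:8][CH3:7]` and `O=[C:4]=[N:5]O`. So C7-N8 forms. C7-C4 breaks. N5-N8 breaks. The reacting atoms C4, N5, N8 and C7 make a ring of four at the saddle point. That much is plain from the drawings.

Now the forecast. The forecaster pictured the methyl carbon as partly bonded to both C4 and N8 at once. It reasoned that a saturated carbon in a four-membered ring could not keep good overlap with both partners, so the barrier should be costly. The forecaster thought several things would soften that cost. It argued that the lone pair on N5 could push on C4 while the carbon-carbon bond stretched. The forecaster judged N8 electrophilic enough to accept the methyl carbon, and it judged the nitrogen-nitrogen bond weak. It held that the nitroso group would keep its own double bond. From this it guessed its barrier. For the geometry, the forecaster expected the methyl carbon to sit about evenly between its two partners, and it expected the new bond to N8 to be somewhat the longer of the two. The forecaster assumed that bond making and bond breaking would balance, so it expected a central transition state.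

Now the geometry. For the saddle point the calculation gives 2.13 Å for C7-N8 and 2.18 Å for C7-C4 and 2.10 Å for N5-N8 at the transition state. I need a measure of bonding: charges are IAO charges and bond orders are Wiberg bond orders in the IAO basis, at B3LYP-D3(BJ)/def2-SVP on the data set's geometries. On how far each has come: C7-N8 stands at 44% of its change in bond order at the transition state, and C7-C4 stands at 70% of its change in bond order. For the third bond, N5-N8 stands at 78% of its change in bond order. As an overall figure, on average the three forming and breaking bonds stand at 64% of their change in bond order. The remaining ring bond shows up as N5-C4 with a bond order of 1.54.

Now I need energies. A convention comes with them: what follows is electronic energy at B3LYP-D3/TZVP in the gas phase wherever nothing else is named, with each barrier counted from the reactant as the data set optimised it on its own. The energies are the RGD1 data set's own, at B3LYP-D3/TZVP; the set assigned the saddle point to this reaction with a trained classifier and reports no path followed from it at a DFT level; bond orders and charges are ours, at B3LYP-D3(BJ)/def2-SVP on the data set's geometries. The calculation gives a 73.3 kcal/mol barrier in electronic energy at B3LYP-D3/TZVP in the gas phase (above the reactant as the data set optimised it on its own). For the two sides it gives a reaction energy of 30.8 kcal/mol in electronic energy at B3LYP-D3/TZVP in the gas phase (between the molecules of the two sides, each as the data set optimised it on its own). For the back reaction it gives a 42.5 kcal/mol reverse barrier in electronic energy at B3LYP-D3/TZVP in the gas phase (above the separate products, each as the data set optimised it on its own).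

I go guess by guess. On the height: the blind forecast of 48.0 kcal/mol for the barrier in electronic energy at B3LYP-D3/TZVP in the gas phase (above the reactant as the data set optimised it on its own) came out 25.3 kcal/mol too low. On the new bond: the blind forecast of 2.12 Å for C7-N8 at the transition state came out 0.01 Å too short, which counts as a hit. On the old carbon-carbon bond: the forecast of 2.02 Å for C7-C4 came out 0.16 Å too short. On the look of the saddle point: the blind forecast that the transition state would be central does not hold: this is a late transition state.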